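B: When this four-membered ring opens, how long is the breaking bond at the top of the climb, and how high is that top?

A: Start from the drawing: `CO[C:3]1=[N:2][C@H:6](O[Si](C)(C)C)[CH2:4]1>>CO[C:3](/[N:2]=[CH:6]/O[Si](C)(C)C)=[CH2:4]`.

B: What makes up the ring, and what sits on it?

A: The ring holds C3, N2, C6 and C4. C3 carries the methoxy group and is double-bonded to N2. C6 carries the trimethylsilyloxy group and one hydrogen. C4 is a methylene that joins C3 to C6.

B: And what is the step?

A: The step drawn here, read from left to right, is a four-electron ring opening of a 1-azetine.

B: Which bonds have to change?

A: C4-C6 breaks. C4-C3 rises to a double bond and N2-C6 rises to a double bond, while C3-N2 drops to a single bond. The product is an open chain, with C4 as a methylene end on C3 and the trimethylsilyloxy group still on C6.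

B: So, the length of the breaking bond?

A: The optimised structure has a C4-C6 distance of 1.56 Å at the reactant end of the path and a C4-C6 distance of 2.11 Å at the transition state.

B: What about the other three bonds? Do they move along with C4-C6, or does the ring come apart in stages?

A: The bond orders are of Wiberg's kind, in the IAO basis and the charges are IAO charges, at B3LYP-D3(BJ)/def2-SVP. The calculation has C4-C6 with a bond order of 0.51 at the transition state and C4-C3 with a bond order of 1.27. Beside them stand N2-C6 with a bond order of 1.22 and C3-N2 with a bond order of 1.45. C4-C6 has made 50% of its change in bond order.

B: Where between reactant and product does that put it?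

A: This is a central transition state, and along the path the bonds change in one stage.

B: Which of the two carbons of the breaking bond takes up its electrons?

A: The computed charges give C4 with a charge of -0.30 e at the reactant end of the path beside C6 with a charge of 0.22 e. Next come C4 with a charge of -0.43 e at the transition state beside C6 with a charge of 0.25 e.

B: Now the energy. How high is the top, and where does the step end?

A: Unless something else is named, an energy here is a free energy (low modes after Grimme, 1 M) at ωB97M-V/def2-TZVP on geometries from B3LYP-D3(BJ)/def2-SVP in the gas phase, and a barrier is counted from the reactant at its lowest located minimum. The calculation arrives at a barrier in free energy (low modes after Grimme, 1 M) above the reactant at its lowest located minimum at ωB97M-V/def2-TZVP//B3LYP-D3(BJ)/def2-SVP in the gas phase that comes to 26.1 kcal/mol. For the end of the step it has a -5.4 kcal/mol reaction energy in free energy (low modes after Grimme, 1 M) between the separate, relaxed molecules of the two sides at ωB97M-V/def2-TZVP//B3LYP-D3(BJ)/def2-SVP in the gas phase.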